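The bonds that have to be broken in `c1ccc([C@@H:4]2[C:1](C3CC3)=[CH:5][CH2:2][N:8]=[N:7]2)cc1>>c1ccc(/[CH:4]=[C:1](/C2CC2)[CH:5]=[CH2:2])cc1.[N:7]#[N:8]` are C4-N7 and C2-N8, the two links that tie the nitrogen pair into the ring, and no new connection between atoms has to be made. The reactant is a six-membered ring of four carbons and two nitrogens, running C4, C1, C5, C2, N8, N7, with one double bond between the two nitrogens and another between C1 and C5. C4 stands beside N7 and is a stereogenic carbon carrying a phenyl group and one hydrogen. C1, its neighbour in the ring, carries a cyclopropyl group, and C5 carries one hydrogen. C2 stands beside N8 and is a methylene carbon with no substituent. The ring opens at its two carbon-nitrogen links, and N7 and N8 leave as a molecule of dinitrogen, joined by a triple bond. In the same step, C4-C1 rises to a double bond, C5-C2 rises to a double bond, and C1-C5 drops to a single bond. The new molecule is an open-chain diene with a terminal methylene at C2, and its other end, C4, bears the phenyl group and one hydrogen.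

Of this reaction's class 42 reactions are computed by us and summarised on a card (the numbers of one class's reactions, counted together); each is, as drawn, a retro-Diels-Alder loss of dinitrogen from a 3,6-dihydropyridazine to a diene; all of them start from a 3,6-dihydropyridazine with groups beside nitrogen and on the double bond; the card takes, of each reaction, the path that forms the new stereogenic double bond in the (E) form. The setting: electronic energy, ωB97M-V/def2-TZVP//B3LYP-D3(BJ)/def2-SVP, the gas phase; a barrier is measured from the minimum at the reactant end of the path. The card's median barrier is 12.5 kcal/mol, and eight of ten of its barriers lie between 9.9 kcal/mol and 16.7 kcal/mol. Tried on its own members, each left out in turn, the median of the others misses the calculated barrier by 2.3 kcal/mol on the mean; 45% of these estimates lie within two kcal/mol. Made without this reaction, the estimate is 12.3 kcal/mol. Computed, this reaction's barrier comes to 15.2 kcal/mol. Among the card's barriers this one lies inside the span that holds eight of ten. By 2.9 kcal/mol the estimate is too low: a miss larger than the card's mean error, 2.3 kcal/mol. The two breaking bonds go by length on the card: the shorter of each reaction with the shorter ones, the longer with the longer; at the saddle point, for the shorter breaking bond (C2-N8 here) the card's middle eight tenths run from 1.66 Å to 1.85 Å, the card's estimate is 1.77 Å, the calculated length 1.74 Å; for the longer breaking bond (C4-N7 here) the card's middle eight tenths run from 1.85 Å to 1.96 Å, the card's estimate is 1.89 Å, the calculated length 1.98 Å.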